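Given `[NH:4](c1c2c(nc(n1)Nc1ccc(cc1)N1CCN(CC1)C)[nH]cn2)[CH2:7]C(F)(F)F.c1cccc2C(=O)[N:3]([O:8])C(=O)c12>>CN1CCN(CC1)c1ccc(cc1)Nc1nc(c2c(n1)[nH]cn2)[NH:4][CH:7]C(F)(F)F.O=C1[N:3]([OH:8])C(=O)c2c1cccc2`, the forecaster thought of an oxygen-centred radical on the phthalimide oxyl taking H7 from C7, with C7, H7 and O8 nearly in line. The reaction is a hydrogen atom transfer to the phthalimide N-oxyl radical. In the substrate, C7 bears the trifluoromethyl group and is bonded to N4, and N4 is bonded to the fused ring system. In the phthalimide oxyl, O8 is bonded to N3. In the products, the former H7 is bonded to O8: H7-O8 forms and C7-H7 breaks.

The forecaster reasoned that the lone pair of N4 should stabilise the developing carbon radical. It thought that delocalisation of that lone pair into the electron-poor purine ring would weaken this help. The trifluoromethyl group was expected to work against the step. The forecaster argued that a strongly electrophilic oxyl radical would prefer a transition state with some positive charge on carbon, and that the electron-withdrawing group would destabilise exactly that polar character. It also expected a somewhat stronger C7-H7 bond than in an ordinary amine. The forecaster judged the new oxygen-hydrogen bond of the hydroxy imide to be moderately weak. From this it expected a step roughly thermoneutral to mildly uphill. The forecaster concluded that the barrier should be higher than at typical activated amine positions. The forecaster reasoned that lost stretching zero-point energy would lower the barrier, and that entropy would add a little back.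

The forecaster inferred that a slightly uphill step would give a slightly late transition state. C7-H7 should be stretched beyond its normal length there. H7-O8 should be longer than a finished hydroxyl bond. The forecaster assumed oxygen-hydrogen bonds to be intrinsically shorter than carbon-hydrogen bonds. It concluded that the forming distance should lie below the breaking one.

As to the energies, the measure is gas-phase free energy (298 K, 1 atm, Grimme's treatment of low modes), from the partners' complex. Geometries and energies stem from OrbMol v2 (a neural network potential). The potential stands in for ωB97M-V/def2-TZVPD. Electronic energies were corrected by a small network trained on similar steps at the potential's target DFT level. The calculation shows a 20.2 kcal/mol barrier. The blind forecast of 16.0 kcal/mol for the barrier lay 4.2 kcal/mol too low. The same step carries a reaction energy that comes to 8.2 kcal/mol, from the first minimum to the last, with the products still together as one complex. The barrier counts from a single conformer and arrangement of the partners, and a lower one is not ruled out.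

For the carbon-nitrogen bond beside the reacting hydrogen, the optimised structures show an N4-C7 distance of 1.44 Å at the start of the path, N4-C7 measuring 1.39 Å in the transition structure and N4-C7 measuring 1.37 Å at the product end of the path. The nitrogen-oxygen bond of the oxyl appears with an N3-O8 separation of 1.25 Å at the path's reactant end, N3-O8 measuring 1.32 Å at the saddle point and N3-O8 measuring 1.36 Å at the product end of the path.

The breaking bond shows C7-H7 at 1.09 Å at the path's start and C7-H7 measuring 1.31 Å at the transition state. The forecast of 1.31 Å for C7-H7 proved right to the printed digit. The forming bond appears with H7-O8 measuring 0.98 Å at the product end of the path and H7-O8 measuring 1.23 Å in the transition state. The guess of 1.20 Å for H7-O8 lay 0.03 Å too short. The drawing leaves out a hydrogen bond from the former H7 to a ring nitrogen (three bonds from N4), present at the end. The correction enters the electronic energy only, and the thermal terms are the potential's own.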